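The bonds to make and break can be read off `C[S@@:1](=O)[O:7][CH2:8][C:3]#[C:5]c1cccc(F)c1>>C[S@@:1](=O)(=[O:7])[C:5](c1cccc(F)c1)=[C:3]=[CH2:8]`. C5-S1 forms. C8-O7 breaks. The step drawn here, read from left to right, is a [2,3] rearrangement of a propargyl sulfinate to an allenyl sulfone. On the left stands the propargyl sulfinate. Its sulfur, S1, carries a methyl group, one double-bonded oxygen and the single-bonded O7. O7 is joined to C8, a methylene carbon, and C8 is joined to C3 by a single bond. C3 and C5 share a triple bond, and C5 bears a phenyl ring with a fluorine meta to the point of attachment. On the right stands the allenyl sulfone. There S1 carries the methyl group, two double-bonded oxygens, one of which is O7, and C5. C5 bears the fluorinated ring and a double bond to C3, and C3 has a second double bond to C8, a terminal methylene end. S1 has three neighbours on the left and four on the right, and C5 has two on the left and three on the right. The reacting atoms S1, O7, C8, C3 and C5 form a ring of five atoms at the transition state. Electronic energies in the gas phase are used throughout; the two levels differ in how the energy is computed, not in the structures: the geometries are those of B3LYP-D3(BJ)/def2-SVP; each reaction energy is taken between the reactant and the product, each at its lowest located minimum. This step's reaction energy is -7.5 kcal/mol at M06-2X/def2-TZVP and -11.1 kcal/mol at ωB97M-V/def2-TZVP: a shift of -3.6 kcal/mol. In this class, with 78 steps counted, shifts run from -3.6 kcal/mol to -2.5 kcal/mol in eight cases of ten, with a median of -3.1 kcal/mol; this step, one of those counted, lies at the lower end of that span. On a further step of the class, take 3.1 kcal/mol off its reaction energy at M06-2X/def2-TZVP to estimate the one at ωB97M-V/def2-TZVP, give or take 0.6 kcal/mol, that span's farthest reach from its median; it is the shift's spread that the margin measures: how near either level comes to the true value is another matter. For this step the rule yields -7.5 kcal/mol less 3.1 kcal/mol, that is -10.6 kcal/mol; at ωB97M-V/def2-TZVP the calculation gives -11.1 kcal/mol; the difference, 0.5 kcal/mol, is inside the margin.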